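Start with what sits on the reacting atoms in `C[C@@H]1[C@@H](C)[C@H:5]2[CH:1]=[N:2][C@:3]1(C)[N:4]=[N:8]2>>C[C@@H]1[C@@H](C)[CH:5]=[CH:1][N:2]=[C:3]1C.[N:8]#[N:4]`. C3 carries a methyl group and is bound to N2, to N4 and to a ring carbon with a methyl group of its own. C5 carries a hydrogen and is bound to C1, to N8 and to the other methyl-bearing ring carbon. Three bridges therefore join C3 and C5: N2 with C1, joined by their double bond; N4 with N8, joined by theirs; and the two methyl-bearing carbons. You can see at once that the two ends of the nitrogen bridge are different. One nitrogen is attached to C3, which bears a methyl group and stands next to N2. The other is attached to C5, which bears a hydrogen and stands next to C1.

What has to change? C3-N4 breaks and N8-C5 breaks. N4-N8 becomes the triple bond of `N#N`. In the ring left behind, C3-N2 rises to a double bond, C5-C1 rises to a double bond and C1-N2 drops to a single bond. That ring, `CC1=NC=C[C@H](C)[C@H]1C`, has six atoms. Neither methyl-bearing ring carbon takes part in any of these bond changes as drawn.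

As drawn, from left to right, this step is a retro-Diels-Alder loss of dinitrogen from the bicyclic adduct of an azine and an alkene.

Suppose you had only these structures: what would you predict? The forecaster reasoned that the methyl group and the lone pair on N2 should stabilise C3 as C3-N4 stretches. C5 would get weaker help from its neighbours. The forecaster concluded that C3-N4 would change before N8-C5. A single transition state should then be enough, with no intermediate. The forecaster expected a path in one stage, since the second bond should collapse once the first had substantially broken. The strong energy release should pull the transition state toward the reactant side, but the need to stretch two bonds should hold it back. The forecaster concluded that the transition state would be central. The forecaster reasoned that losing two sigma bonds would cost energy and that the forming conjugated system and the nascent triple bond would pay some of it back. It judged a value for the barrier from that balance.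

Now to the path, and two conventions come along with it. Barriers are counted from the minimum at the reactant end of the path; unless something else is named they are given in electronic energy, in the gas phase, at B3LYP-D3(BJ)/def2-SVP. Bond orders are Wiberg bond orders in the IAO basis.

What should you watch as you walk along? Watch the two bonds that have to go, C3-N4 and N8-C5, each with a length and a bond order. Take them at the low end of the stretch in which the bonds change. 2% into the stretch of the path in which the bonds change, the electronic energy at B3LYP-D3(BJ)/def2-SVP in the gas phase stands at 1.6 kcal/mol above the minimum at the reactant end of the path; C3-N4 is 1.58 Å long (bond order 0.85), N8-C5 is 1.58 Å long (0.87).

Next, look for the top of the climb. Where does it lie? The transition state lies at 26% of the stretch of the path in which the bonds change. Turning to its position, the blind forecast that the transition state would be central does not hold: judged by how far the bond changes have come, the transition state is early. How high is that top? The calculation gives a barrier in electronic energy above the minimum at the reactant end of the path at B3LYP-D3(BJ)/def2-SVP in the gas phase that comes to 7.2 kcal/mol. Beside it stands a barrier in electronic energy above the minimum at the reactant end of the path at ωB97M-V/def2-TZVP//B3LYP-D3(BJ)/def2-SVP in the gas phase that comes to 10.6 kcal/mol. The blind forecast of 32.0 kcal/mol for the barrier in electronic energy above the minimum at the reactant end of the path at B3LYP-D3(BJ)/def2-SVP in the gas phase came out 24.8 kcal/mol too high.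

Do the two breaking bonds change one after the other, or do they go as a pair? Look at the transition state itself. N8-C5 and C3-N4 are about equally far along at the transition state. Then take the whole stretch and ask where each bond passes the midpoint of its change. C3-N4 reaches half of its change at 34% of the stretch of the path in which the bonds change, and N8-C5 reaches half of its change at 33% of that stretch. As for the sequence, the blind forecast that C3-N4 would change before N8-C5 along the path does not hold: along the path N8-C5 and C3-N4 change together. The forecast that the path would run in one stage holds: along the path the bonds change in one stage.

What do the same two bonds look like further along, beyond the transition state? 51% into the stretch of the path in which the bonds change, the electronic energy at B3LYP-D3(BJ)/def2-SVP in the gas phase stands at 1.1 kcal/mol below the minimum at the reactant end of the path; C3-N4 is 2.06 Å long (bond order 0.25), N8-C5 is 2.09 Å long (0.25).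

At 51% of that stretch the path is not yet at its end: the energy there lies 31.7 kcal/mol above the minimum at the product end of the path. The step as a whole has a -32.8 kcal/mol reaction energy in electronic energy between the minima at the two ends of the path at B3LYP-D3(BJ)/def2-SVP in the gas phase.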